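Before anything is said about energies, what stands on the reacting atoms? In `C[C:8](C)=[N+:3]=[N-:4]` C8 bears two methyl groups and is bound to N3, and the chain ends at N4, which carries no group at all. In `COC[CH:7]=[C:2](C)C` the double bond joins C2, which bears two methyl groups, to C7, which bears one hydrogen and a methoxymethyl group.

What has to be settled next is which end meets which. C8 and N4 are the two atoms that must bond to the alkene carbons, and there are two ways to pair them. On the methyl-bearing carbon at nitrogen path, C8-C7 forms and N4-C2 forms, as in `C[C:8](C)=[N+:3]=[N-:4].COC[CH:7]=[C:2](C)C>>COC[CH:7]1[C:8](C)(C)[N:3]=[N:4][C:2]1(C)C`, and the ring closes to `COC[CH:7]1[C:8](C)(C)[N:3]=[N:4][C:2]1(C)C`. On the methyl-bearing carbon at carbon path, C8-C2 forms and N4-C7 forms, as in `C[C:8](C)=[N+:3]=[N-:4].COC[CH:7]=[C:2](C)C>>COC[C@H:7]1[N:4]=[N:3][C:8](C)(C)[C:2]1(C)C`, and the ring closes to `COC[C@H:7]1[N:4]=[N:3][C:8](C)(C)[C:2]1(C)C`. Each product ring has five atoms, with N3 and N4 side by side. C7-C2 drops to a single bond on each path, and C8-N3 drops to a single bond as well. In the product of the methyl-bearing carbon at carbon path, C8 and C2 are neighbours in the ring; in the product of the methyl-bearing carbon at nitrogen path, C7 stands between them.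

What could one expect from these drawings alone? The forecaster assumed that the groups on the alkene would bias the double bond only weakly. The forecaster reasoned that the placing of the methyl groups would decide the matter. The forecaster argued that on the methyl-bearing carbon at carbon path four methyl groups would meet across the new bond between C8 and C2. The forecaster pictured the slender N4 reaching C2 on the other path, and the methoxymethyl group on C7 should turn away from C8. The forecaster expected that the methyl-bearing carbon at nitrogen path would have the lower barrier. The forecaster thought that the gap would be roughly what it costs to force two pairs of methyl groups into bonding distance.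

Unless the sentence names something else, read every energy as electronic energy at ωB97M-V/def2-TZVP on geometries from B3LYP-D3(BJ)/def2-SVP in the gas phase and every barrier as measured from the separated molecules. On the ranking of the two paths, the blind forecast that the methyl-bearing carbon at nitrogen path would have the lower barrier holds: the barrier in electronic energy above the separated molecules at ωB97M-V/def2-TZVP//B3LYP-D3(BJ)/def2-SVP in the gas phase on the methyl-bearing carbon at carbon path, 15.2 kcal/mol, is higher than that on the methyl-bearing carbon at nitrogen path, 13.9 kcal/mol. The blind forecast of 4.0 kcal/mol for the gap by which the methyl-bearing carbon at nitrogen path would lie below the other, both barriers taken in electronic energy above the separated molecules at ωB97M-V/def2-TZVP//B3LYP-D3(BJ)/def2-SVP in the gas phase, came out 2.7 kcal/mol too large.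

Those two heights leave a question open: what are the atoms doing at the top? For the bonds there, by bond order is meant the Wiberg bond order in the IAO basis, at B3LYP-D3(BJ)/def2-SVP. How long are the forming bonds? The optimised structure has lengths of 2.30 Å for C8-C7 and 2.26 Å for N4-C2 at the transition state of the methyl-bearing carbon at nitrogen path. A length leaves the bond order open, and the next question is how far each bond has come. C8-C7 stands at 33% of its change in bond order, and N4-C2 stands at 30% of its change in bond order. C8-C7 and N4-C2 are about equally far along at the transition state of the methyl-bearing carbon at nitrogen path.

Is the other path any different in kind? Its saddle point shows lengths of 2.33 Å for C8-C2 and 2.22 Å for N4-C7 at the transition state of the methyl-bearing carbon at carbon path. C8-C2 stands at 35% of its change in bond order, and N4-C7 stands at 32% of its change in bond order. C8-C2 and N4-C7 are about equally far along at the transition state of the methyl-bearing carbon at carbon path.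

One question remains about the two structures: where on the path do they stand? The transition state is early in both paths.

With the geometry in hand, a sceptic returns to the two barriers and asks what they amount to between the paths. The methyl-bearing carbon at nitrogen path is favoured over the methyl-bearing carbon at carbon path, of the paths computed: the barrier in electronic energy above the separated molecules at ωB97M-V/def2-TZVP//B3LYP-D3(BJ)/def2-SVP in the gas phase of the methyl-bearing carbon at nitrogen path lies 1.3 kcal/mol below that of the methyl-bearing carbon at carbon path.

That leaves the other end of each path: what do the two ring products come to? The reaction energy in electronic energy between the separate, relaxed molecules of the two sides at ωB97M-V/def2-TZVP//B3LYP-D3(BJ)/def2-SVP in the gas phase on the methyl-bearing carbon at nitrogen path, -45.0 kcal/mol, is lower than that on the methyl-bearing carbon at carbon path, -41.9 kcal/mol.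

One last check concerns the energies at the level that supplied the geometries. The barrier in electronic energy above the separated molecules at B3LYP-D3(BJ)/def2-SVP in the gas phase on the methyl-bearing carbon at carbon path, 10.7 kcal/mol, and that on the methyl-bearing carbon at nitrogen path, 9.7 kcal/mol, are about the same.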